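`COC[N+:3]([BH3-:1])=[C:7](C)C`

H1-C7 has to be made and B1-H1 has to be broken: find those two bonds in `COC[N+:3]([BH3-:1])=[C:7](C)C>>COC[N:3]([BH2:1])[CH:7](C)C`, and you have the step in front of you. As drawn, from left to right, this step is a hydride shift from boron to carbon in the Lewis adduct of a borane and an imine. The step starts from the Lewis adduct of the borane and the imine, and the B-N bond stays; the saddle point and the path are computed here for that adduct alone, in the gas phase. What do you see in the reactant? B1 carries three hydrogens, H1 among them, and a formal negative charge. N3 carries the formal positive charge; it is bonded to B1 and to a methoxymethyl group, and a double bond joins it to C7. And C7, the carbon that has to take H1? It bears two methyl groups. What is new in the product? C7-N3 drops to a single bond, C7 bears the former H1, B1 is left with two hydrogens, and both formal charges are gone. Counted from the reactant at its lowest located minimum: electronic energies, gas phase, geometries from B3LYP-D3(BJ)/def2-SVP throughout. -1.7 kcal/mol: by so much this step's barrier moves from B3LYP-D3(BJ)/def2-SVP, 26.0 kcal/mol, to ωB97M-V/def2-TZVP, 24.3 kcal/mol. The median move among 108 steps of its class computed alike is -0.6 kcal/mol; eight of ten are found in the span from -1.8 kcal/mol to +0.3 kcal/mol: this step lies inside that span. A median move of -0.6 kcal/mol is less than the scatter around it: the allowance counts for more than the median; for a next step of this class computed alike, add the class's median to its barrier at B3LYP-D3(BJ)/def2-SVP and allow 1.2 kcal/mol either way for the barrier at ωB97M-V/def2-TZVP: the sum lay that near in eight of ten or more of the steps counted. Taken as it is, this step's barrier at B3LYP-D3(BJ)/def2-SVP misses the one at ωB97M-V/def2-TZVP by 1.7 kcal/mol; the sum with the median is 25.4 kcal/mol, 1.1 kcal/mol the distance left: within the allowance. This step belongs to the 108 steps counted.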